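`O=[C:5](O)[NH:7][CH2:9][O:4]O`

A carboxyl group and a hydroperoxymethyl group sit on the same nitrogen, N7, in the step `O=[C:5](O)[NH:7][CH2:9][O:4]O>>[NH:7]=[CH2:9].O=[C:5](O)[O:4]O`. Its class: steps of two public data sets, computed anew, in which bonds between the same elements form, break and change their order in the same pattern. The reactant is a carbamic acid. Its carboxyl carbon, C5, has three neighbours: a doubly bonded oxygen, a hydroxyl oxygen and N7. N7 bears one hydrogen and links C5 to the methylene carbon C9. C9 carries two hydrogens and is joined to O4, the inner oxygen of a hydroperoxy group; the outer oxygen of that group bears the terminal hydrogen. The reacting atoms therefore lie along one chain, C5, N7, C9, O4, and as drawn the two ends of this chain, C5 and O4, have no bond between them. The carbonyl oxygen and the hydroxyl group on C5 stand outside the list of changing bonds, and so does the oxygen-oxygen bond of the hydroperoxy group. Two bonds break and one forms. N7-C5 breaks, C9-O4 breaks, and C5-O4 forms as a new bond between the ends of the chain. C9-N7, a single bond in the reactant, rises to a double bond. At the saddle point the reacting atoms C5, N7, C9 and O4 form a ring of four atoms. No hydrogen changes its atom in the drawn step: N7 bears one hydrogen on both sides, and C9 bears two. One molecule gives two. The imine `[CH2:9]=[NH:7]` holds the new double bond between C9 and N7, and in `O=[C:5](O)[O:4]O` the carbonyl carbon C5 now bears the hydroperoxy group through O4.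

On geometries from B3LYP-D3(BJ)/def2-SVP throughout: electronic energies in the gas phase, with barriers from the minimum at the reactant end of the path. Between M06-2X/def2-TZVP and ωB97M-V/def2-TZVP this step's barrier moves by -2.9 kcal/mol: from 72.8 kcal/mol to 69.9 kcal/mol. The class's own record, 143 steps computed alike: a median move of -3.2 kcal/mol, eight of ten from -3.8 kcal/mol to -2.0 kcal/mol: this step lies inside that span. The barrier at M06-2X/def2-TZVP with the class's median added came within 1.2 kcal/mol of the barrier at ωB97M-V/def2-TZVP in eight of ten or more of these steps: allow for as much on a next step of the class. This step's own sum, 69.6 kcal/mol, misses its barrier at ωB97M-V/def2-TZVP by 0.3 kcal/mol: within the allowance; with nothing added the two barriers lie 2.9 kcal/mol apart; this step is one of the 143 steps counted.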